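A: On seeing `[H]/N=[CH:4]\[C:2](C)(C)[C:1](O)=[O:3]` beside `[H]/N=[CH:4]\[O:3][C:1](O)=[C:2](C)C`, the forecaster pictured the iminomethyl carbon C4 swinging from the quaternary carbon C2 onto the carbonyl oxygen O3, with C1 as the pivot.

B: That much can be read from the drawings. C2-C4 breaks, C4-O3 forms, and the reacting atoms C2, C1, O3 and C4 close a ring of four atoms at the transition state. What did it make of the cost?

A: The forecaster reasoned that C4 would have to be bonded to C2 and O3 at once across that small ring, with poor orbital alignment. It thought the imine nitrogen would give C4 limited help with partial charge. It expected some relief from the two methyl groups on C2 and from the hydroxyl group on C1, but it judged that this would leave the inherent cost of such a shift in place. So a hard step was expected.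

B: And the look of the transition state?

A: The forecaster argued that the enol-type product should be the less stable side, so the step would run against the energy. From that it inferred that the transition state should lean toward the product. It expected C4-O3 to be on the way to a bond, and it expected C2-C4 to be stretched past its normal length.

B: Then to the optimised geometry. Where does the old bond start, and where does it stand at the top?

A: The calculation has C2-C4 at 1.54 Å at the reactant end of the path, and the saddle point has C2-C4 at 2.31 Å at the transition state. On that distance, the forecast of 2.10 Å for C2-C4 is 0.21 Å shorter than the calculated value.

B: And the new bond?

A: At the saddle point the structure shows C4-O3 at 1.88 Å. The forecast of 1.90 Å for C4-O3 is 0.02 Å longer than the calculated value and counts as a hit. The path ends with C4-O3 at 1.38 Å at the product end of the path.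

B: Lengths are one gauge. How far have the bond orders come?

A: A convention before that: charges are IAO charges and bond orders are Wiberg bond orders in the IAO basis, at B3LYP-D3(BJ)/def2-SVP. By that gauge C2-C4 stands at 79% of its change in bond order at the transition state, while C4-O3 stands at 35% of its change in bond order. Over both, on average the two forming and breaking bonds stand at 57% of their change in bond order. As to where the saddle point lies on the path, the blind forecast that the transition state would be late does not hold: the transition state is central.

B: Which of the two bonds carries the motion over the top?

A: The saddle point has a single imaginary frequency of 623i cm-1, and C4-O3 makes up 75% of the stretching of the two forming and breaking bonds in the imaginary mode.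

B: Now the energies. How are they counted?

A: For all of them, what follows is electronic energy at M06-2X/def2-TZVP on geometries from B3LYP-D3(BJ)/def2-SVP in the gas phase wherever nothing else is named, with each barrier counted from the minimum at the reactant end of the path. Between the two minima the calculation finds a 21.3 kcal/mol reaction energy in electronic energy between the minima at the two ends of the path at M06-2X/def2-TZVP//B3LYP-D3(BJ)/def2-SVP in the gas phase.

B: And the height of the climb?

A: The computed path has a barrier in electronic energy above the minimum at the reactant end of the path at M06-2X/def2-TZVP//B3LYP-D3(BJ)/def2-SVP in the gas phase that comes to 71.2 kcal/mol. Concerning this height, the blind forecast of 58.0 kcal/mol for the barrier in electronic energy above the minimum at the reactant end of the path at M06-2X/def2-TZVP//B3LYP-D3(BJ)/def2-SVP in the gas phase lies 13.2 kcal/mol under the calculated value.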